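The bonds to be made and broken come out of this reaction: `NC1[CH2:7][CH:2]1[OH:4].N[CH:9]=[CH2:1]>>NC([CH2:7][CH:9](N)[CH3:1])[CH:2]=[O:4]`. C1-H4 and C9-C7 have to form; O4-H4 and C7-C2 have to break. What is called its class here: steps of two public data sets, computed anew, whose bonds form, break and change in order between the same elements and in the same pattern as this one's.

One partner, `NC1[CH2:7][CH:2]1[OH:4]`, is a three-membered carbon ring with a hydroxyl group and an amino group at different ring carbons. C2 carries one hydrogen and the hydroxyl group, with O4 as its oxygen and H4 as its hydrogen. C7 is a methylene with two hydrogens. The third ring carbon carries no label, and it bears one hydrogen and an amino group. C7-C2 is the ring bond between the hydroxyl carbon and the methylene, and losing it opens the ring. The unlabelled carbon stays bonded to C7 and to C2 throughout the change.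

The other partner, `[CH2:1]=[CH:9]N`, is an alkene with C9-C1 as its double bond. C9 bears one hydrogen and an amino group; C1 is a terminal methylene with two hydrogens. Neither nitrogen carries a label, and no bond to nitrogen changes.

H4 leaves O4 and ends up on C1, while C7 leaves C2 and ends up on C9. C2-O4 rises to a double bond and C9-C1 drops to a single bond. At the saddle point the reacting atoms C1, H4, O4, C2, C7 and C9 form a ring of six atoms.

The product, `[CH3:1][CH:9](N)[CH2:7]C(N)[CH:2]=[O:4]`, is an open chain of five carbons with no ring left: C2 is an aldehyde carbon with O4 as its oxygen, the new C9-C7 bond links the two former partners, and C1 is a methyl group holding the former H4.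

Geometries from B3LYP-D3(BJ)/def2-SVP; on them electronic energies in the gas phase, barriers from the separated molecules. The barrier of this step: 38.6 kcal/mol at M06-2X/def2-TZVP; 37.1 kcal/mol at ωB97M-V/def2-TZVP; the move, -1.5 kcal/mol. Among the 68 steps of its class computed alike the median move is -0.3 kcal/mol; between -1.1 kcal/mol and +1.4 kcal/mol lie eight of ten: this step lies under the lower end of that span. The class's median move, -0.3 kcal/mol, is small: what counts on a next step of this class computed alike is the allowance: the barrier at M06-2X/def2-TZVP with the median added came within 1.7 kcal/mol of the barrier at ωB97M-V/def2-TZVP in eight of ten or more of these steps. This step's own sum, 38.3 kcal/mol, misses its barrier at ωB97M-V/def2-TZVP by 1.2 kcal/mol: within the allowance; that allowance is the span's longer side: a step can lie beyond the nearer end of the span and within the allowance; without the median added the miss is 1.5 kcal/mol; this step is one of the 68 steps counted.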